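`C=C/[CH:8]=[CH:7]\[CH:4]=[CH:9]/[CH2:3]c1ccoc1>>C=C[CH2:8]/[CH:7]=[CH:4]\[CH:9]=[CH:3]\c1ccoc1`

`C=C/[CH:8]=[CH:7]\[CH:4]=[CH:9]/[CH2:3]COC>>C=C[CH2:8]/[CH:7]=[CH:4]\[CH:9]=[CH:3]\COC`

Read from left to right, both reactions drawn here are of one class: each is a [1,5]-sigmatropic hydrogen shift.

In both the 3-furyl member and the methoxymethyl member the reacting chain is the same: a terminal vinyl group on C8, then the double bond C8-C7, the single bond C7-C4, the double bond C4-C9, and at the end C3, a saturated carbon that carries H3, a second hydrogen and the varied group. Each reactant is an open-chain conjugated triene. In both reactions the bond H3-C3 breaks and the bond H3-C8 forms, so H3 passes from one end of the five-carbon stretch C3, C9, C4, C7, C8 to the other. Along that stretch, C3-C9 rises to a double bond and C4-C7 rises to a double bond; C9-C4 drops to a single bond and C7-C8 drops to a single bond. The 3-furyl member carries a furan ring, five atoms with one oxygen, attached through a ring carbon that has no bond to the oxygen. The methoxymethyl member carries a methylene bonded to an oxygen that bears a methyl group. This one changed group stands directly on C3, an atom that loses a bond. In each product, C3, C9, C4 and C7 form a conjugated diene with the group on C3, and C8 is a methylene linking this diene to the vinyl group.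

At 1.0 kcal/mol or less a gap counts as too close to call; the barriers are given in electronic energy, in the gas phase; the zero of both barriers is the reactant at its lowest located minimum; both levels use one set of geometries, optimised at B3LYP-D3(BJ)/def2-SVP.

At B3LYP-D3(BJ)/def2-SVP, the 3-furyl member has a barrier of 36.4 kcal/mol and the methoxymethyl member one of 38.3 kcal/mol; between the two lies a gap of 1.9 kcal/mol, the 3-furyl member being the lower.

At B3LYP-D3(BJ)/def2-TZVP the barrier is 38.0 kcal/mol for the 3-furyl member and 40.3 kcal/mol for the methoxymethyl member, a gap of 2.3 kcal/mol with the 3-furyl member as the lower.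

Between B3LYP-D3(BJ)/def2-SVP and B3LYP-D3(BJ)/def2-TZVP the two barriers move by +1.6 kcal/mol (the 3-furyl member) and +2.0 kcal/mol (the methoxymethyl member); taken as the methoxymethyl member's barrier less the 3-furyl member's, the gap is +1.9 kcal/mol at B3LYP-D3(BJ)/def2-SVP and +2.3 kcal/mol at B3LYP-D3(BJ)/def2-TZVP, a move of 0.4 kcal/mol.

Taking the counted pairs of the class together, 243 pairs of 139 reactions, a gap moves by 0.2 kcal/mol in the median where a barrier moves by 1.5 kcal/mol (sizes alone), and by 0.4 kcal/mol or less in eight pairs of ten; 113 of the pairs have a gap that is called at B3LYP-D3(BJ)/def2-SVP: at B3LYP-D3(BJ)/def2-TZVP the order is kept in 102 of these, turned round in none and too close to call in 11; this pair is one of those counted.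

Should a further pair of this class come up, the gap at B3LYP-D3(BJ)/def2-SVP carries over to B3LYP-D3(BJ)/def2-TZVP as it is, within 0.4 kcal/mol in eight cases of ten; a barrier by itself moves by 1.5 kcal/mol in the median, at least twice as far as a gap (0.2 kcal/mol); how true either level is lies outside these numbers.

For this pair the gap's move is 0.4 kcal/mol: within the 0.4 kcal/mol that covers eight cases of ten; the pair's order holds: the 3-furyl member has the lower barrier at B3LYP-D3(BJ)/def2-SVP and at B3LYP-D3(BJ)/def2-TZVP.

How often such an estimate holds was counted on some computed cases of the class; for further cases it may hold less often.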